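`Cl[C:2]([CH:7]=[CH2:3])=[CH2:8].C1CC1[CH:6]=[O:5]`

Bonds to make: C3-C6 forms, joining the methylene end C3 of the diene to the aldehyde carbon C6, and C8-O5 forms, joining the other methylene end C8 to the aldehyde oxygen O5. As drawn, nothing breaks outright, and four bonds change order. C7-C2 rises to a double bond. C3-C7 drops to a single bond, C2-C8 drops to a single bond, and C6-O5 drops to a single bond. The whole reaction with its labels is `Cl[C:2]([CH:7]=[CH2:3])=[CH2:8].C1CC1[CH:6]=[O:5]>>Cl[C:2]1=[CH:7][CH2:3][C@H:6](C2CC2)[O:5][CH2:8]1`.

The diene is `C=CC(=C)Cl`, labelled `Cl[C:2]([CH:7]=[CH2:3])=[CH2:8]`. It is an open chain of four carbons, running C8, C2, C7, C3, with double bonds at both ends of the chain. The chlorine is attached to C2, an inner carbon, directly next to the reacting end C8. The other inner carbon, C7, carries one hydrogen and is next to the reacting end C3. Both reacting ends are plain methylene carbons.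

The partner is the aldehyde `O=CC1CC1`, labelled `C1CC1[CH:6]=[O:5]`. Its carbon C6 carries one hydrogen, the oxygen O5 and a cyclopropyl group, so the three-membered carbon ring is attached directly to a reacting atom. None of that small ring's own bonds are on the list of changes.

The product is `Cl[C:2]1=[CH:7][CH2:3][C@H:6](C2CC2)[O:5][CH2:8]1`, a six-membered ring of one oxygen and five carbons, in the sequence O5, C8, C2, C7, C3, C6. Its one ring double bond lies between C7 and C2, and the chlorine stays on C2 as a substituent of that double bond. C8 is now a methylene between C2 and O5, and C3 is a methylene between C7 and C6. The cyclopropyl group stays on C6, which is a stereocentre in the product, drawn here as one configuration. At the transition state the reacting atoms form a ring of six atoms, on the endo approach.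

For this reaction's class there is a card, counted over 30 reactions that we computed ourselves; as drawn, each is a hetero-Diels-Alder reaction of a diene with a heterodienophile, and each has a path that joins its two ends; all of them are computed here along the path that takes the endo approach, and pair a 2-substituted open-chain diene with an aliphatic aldehyde. Energies are electronic energies at ωB97M-V/def2-TZVP//B3LYP-D3(BJ)/def2-SVP in the gas phase; a barrier counts from the separated molecules. From 19.1 kcal/mol to 29.4 kcal/mol run the middle eight tenths of the card's barriers; the median of all is 27.0 kcal/mol. As an estimate for a member left out, the median of the others has a mean absolute error of 2.6 kcal/mol; for 60% of the members it lies within two kcal/mol. Made without this reaction, the estimate is 27.0 kcal/mol. Computed for this reaction itself, the barrier is 29.9 kcal/mol. That lies over the upper end of the span of the card's middle eight tenths. At 2.9 kcal/mol too low, the estimate's miss is about as large as the card's mean error of 2.6 kcal/mol. At the saddle point, for C3-C6 eight of ten of the card's reactions have 2.03 Å to 2.10 Å, the card estimates 2.06 Å, and the calculation gives 2.05 Å; for C8-O5 eight of ten of the card's reactions have 1.95 Å to 2.04 Å, the card estimates 2.00 Å, and the calculation gives 1.97 Å. Judged by how far the bond changes have come, the transition state is central.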